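What is the barrier of the step `FC(F)(F)/[CH:2]=[CH:3]/[CH:4]=[CH2:5].O=C[C:6](Cl)=[CH2:8]>>O=C[C@:6]1(Cl)[CH2:5][CH:4]=[CH:3][C@@H:2](C(F)(F)F)[CH2:8]1`, and how does its value depend on the kind of energy quoted?

In `FC(F)(F)/[CH:2]=[CH:3]/[CH:4]=[CH2:5]` the trifluoromethyl group stands on C2, with C3 next to it, and the other end of the chain, C5, is a methylene end. In `O=C[C:6](Cl)=[CH2:8]` C6 bears the chlorine and the formyl group, while C8 is a methylene end. The new bonds are C5-C6 and C2-C8. C4-C3 rises to a double bond, while C5-C4, C3-C2 and C6-C8 each drop to a single bond. As drawn, from left to right, this step is a Diels-Alder reaction. The transition state is exo, with the formyl group s-cis to the C6-C8 double bond, and its reacting atoms form a ring of six atoms.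

From the structures one would expect the trifluoromethyl group to deplete the diene. The forecaster judged both partners to be electron-poor, and it expected a weak orbital match. The forecaster assumed that the quaternary carbon C6 would add to the barrier. The forecaster reasoned that two pi bonds would turn into two sigma bonds, and it expected a strong release of energy. It thought the chlorinated quaternary carbon and the electron-withdrawing groups would reduce that gain.

The setting, unless another is named: electronic energy, ωB97M-V/def2-TZVP//B3LYP-D3(BJ)/def2-SVP, the gas phase, with a barrier measured from the separated molecules. The calculation places the saddle point at a barrier of 17.2 kcal/mol in electronic energy above the separated molecules at ωB97M-V/def2-TZVP//B3LYP-D3(BJ)/def2-SVP in the gas phase. As to the barrier, the blind forecast of 22.0 kcal/mol for the barrier in electronic energy above the separated molecules at ωB97M-V/def2-TZVP//B3LYP-D3(BJ)/def2-SVP in the gas phase was 4.8 kcal/mol too high.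

Zero-point energy is the vibrational energy that a molecule keeps even in its lowest vibrational state. With zero-point energy included, the climb comes to a barrier of 18.8 kcal/mol in electronic energy with zero-point energy above the separated molecules at ωB97M-V/def2-TZVP//B3LYP-D3(BJ)/def2-SVP in the gas phase. Enthalpy brings the next value, a barrier of 18.1 kcal/mol in enthalpy above the separated molecules at ωB97M-V/def2-TZVP//B3LYP-D3(BJ)/def2-SVP in the gas phase. At B3LYP-D3(BJ)/def2-SVP in the gas phase, enthalpy in place of electronic energy moves the barrier, counted from the separated molecules, by 0.9 kcal/mol: the two values count as about the same.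

Free energy comes next, with a barrier of 32.4 kcal/mol in free energy (harmonic, 1 atm) above the separated molecules at ωB97M-V/def2-TZVP//B3LYP-D3(BJ)/def2-SVP in the gas phase. At B3LYP-D3(BJ)/def2-SVP in the gas phase, free energy (harmonic, 1 atm) in place of electronic energy raises the barrier, counted from the separated molecules, by 15.2 kcal/mol. Treating the low modes after Grimme gives a barrier of 33.1 kcal/mol in free energy (low modes after Grimme, 1 atm) above the separated molecules at ωB97M-V/def2-TZVP//B3LYP-D3(BJ)/def2-SVP in the gas phase. Moving to the other standard state, the harmonic treatment arrives at a barrier of 30.5 kcal/mol in free energy (harmonic, 1 M) above the separated molecules at ωB97M-V/def2-TZVP//B3LYP-D3(BJ)/def2-SVP in the gas phase. The Grimme treatment then arrives at a barrier of 31.2 kcal/mol in free energy (low modes after Grimme, 1 M) above the separated molecules at ωB97M-V/def2-TZVP//B3LYP-D3(BJ)/def2-SVP in the gas phase.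

The path leads on to the product. The step shows a reaction energy that comes to -43.3 kcal/mol in electronic energy between the minima at the two ends of the path at ωB97M-V/def2-TZVP//B3LYP-D3(BJ)/def2-SVP in the gas phase. The calculation also has a reaction energy that comes to -40.1 kcal/mol in electronic energy between the minima at the two ends of the path at B3LYP-D3(BJ)/def2-SVP in the gas phase. It finds a reaction energy that comes to -49.8 kcal/mol in electronic energy between the separate, relaxed molecules of the two sides at ωB97M-V/def2-TZVP//B3LYP-D3(BJ)/def2-SVP in the gas phase. The blind forecast of -31.0 kcal/mol for the reaction energy in electronic energy between the separate, relaxed molecules of the two sides at ωB97M-V/def2-TZVP//B3LYP-D3(BJ)/def2-SVP in the gas phase was 18.8 kcal/mol too high.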